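`C[C:4]1=[C:3](c2cccc(F)c2)[C@@H:9]2CC[C@H:7]1[C:2]2=[O:1]`

The bonds to be made and broken lie around C2, C3, C4, C7 and C9 in the step as drawn: `C[C:4]1=[C:3](c2cccc(F)c2)[C@@H:9]2CC[C@H:7]1[C:2]2=[O:1]>>C[C:4]1=[CH:7]CC[CH:9]=[C:3]1c1cccc(F)c1.[C-:2]#[O+:1]`. The step drawn here, read from left to right, is a cheletropic loss of carbon monoxide from a cyclic ketone to a diene. The reactant `C[C:4]1=[C:3](c2cccc(F)c2)[C@@H:9]2CC[C@H:7]1[C:2]2=[O:1]` is a bridged bicyclic ketone, a six-membered carbocycle spanned across the ring by a one-carbon carbonyl bridge. C2 is the carbonyl carbon of that bridge, double-bonded to O1 and singly bonded to C7 and C9. C9-C2 and C7-C2 are the two bonds that break, and no pair of atoms unbonded in the reactant is joined in the products. C2 leaves with O1 as `[C-:2]#[O+:1]`, carbon monoxide, drawn with a triple bond between these two atoms, a formal negative charge on C2 and a formal positive charge on O1. The carbocycle remains as the diene `C[C:4]1=[CH:7]CC[CH:9]=[C:3]1c1cccc(F)c1`. In it, C9-C3 rises to a double bond, and C4-C7 rises to a double bond as well. C3-C4, the one carbon-carbon double bond of the reactant, drops to a single bond and links the two new double bonds in a conjugated chain running through C9, C3, C4 and C7. C4 carries a methyl group. C3 carries a phenyl ring with a fluorine meta to the bond to C3. C7 and C9 each carry one hydrogen and are each bonded to one methylene group of the two-carbon link between them.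
Both levels are run on one set of geometries, from B3LYP-D3(BJ)/def2-SVP; the comparison is of electronic energies in the gas phase; by reaction energy is meant the difference between the separate, relaxed molecules of the two sides. From B3LYP/def2-SVP to B3LYP-D3(BJ)/def2-SVP this step's reaction energy goes from 10.0 kcal/mol to 14.1 kcal/mol: the reaction energy shifts by +4.1 kcal/mol. In this class, with 454 steps counted, the shift has its median at +3.7 kcal/mol; +2.7 kcal/mol to +4.2 kcal/mol holds eight of ten; this step, one of those counted, lies inside that span. With a further step of this class in hand, the estimate of the reaction energy at B3LYP-D3(BJ)/def2-SVP is the value at B3LYP/def2-SVP plus 3.7 kcal/mol, usually to within 1.0 kcal/mol (how far that span reaches from its median); what the margin covers is the shift's spread among the counted steps, not the error of either level. This step by the rule: 10.0 kcal/mol plus 3.7 kcal/mol comes to 13.7 kcal/mol, against 14.1 kcal/mol at B3LYP-D3(BJ)/def2-SVP; the two values lie 0.4 kcal/mol apart, inside the margin.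

How often such an estimate holds was counted on some computed cases of the class; for further cases it may hold less often.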